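`[H]/[O+:9]=[C-:6]/[C:2](=C)[C:1](C)(C)C`

C1-C6 has to be made and C1-C2 has to be broken in `[H]/[O+:9]=[C-:6]/[C:2](=C)[C:1](C)(C)C>>C=[C:2]=[C:6]([OH:9])[C:1](C)(C)C`. This step is classed by the bonds that change in it: a carbon-carbon bond forms, a carbon-carbon bond breaks, a carbon-carbon single bond becomes a double bond and a carbon-oxygen double bond becomes a single bond; the other members are steps that start from one molecule, taken from a public data set and computed anew, that share this pattern. The class takes in which changing bonds share an atom and leaves out all else in a structure; in size the members go up to 10 non-hydrogen atoms. The reactant is drawn with separated charges: O9 carries a hydrogen and a formal positive charge, C6 carries a formal negative charge, and a double bond joins the two. The two formal charges cancel, and the molecule as a whole is neutral. C6 bears no hydrogen, and its one further neighbour is C2. C2 also bears no hydrogen; it carries a terminal methylene group through a double bond. Its third neighbour is C1, a quaternary carbon with three methyl groups. In the step, C1 passes from C2 to C6 with its three methyl groups. C6-O9 drops to a single bond, and C6-C2 rises to a double bond. At the saddle point, C1, C2 and C6 form a ring of three atoms, and O9 lies outside it. The product is an allene with C2 at its centre, between the methylene carbon and C6. C6 now bears a hydroxyl group and C1, and no atom carries a formal charge. Barriers from the minimum at the reactant end of the path, in electronic energy, in the gas phase, on geometries optimised at B3LYP-D3(BJ)/def2-SVP. 38.8 kcal/mol at M06-2X/def2-TZVP, 41.2 kcal/mol at ωB97M-V/def2-TZVP: this step's barrier moves by +2.4 kcal/mol between the two. The 62 steps of its class computed alike show +1.8 kcal/mol in the median for that change, eight of ten between +1.2 kcal/mol and +3.1 kcal/mol: this step lies inside that span. Take the barrier at M06-2X/def2-TZVP of a next step computed alike and add the median of its class; the barrier at ωB97M-V/def2-TZVP should lie within 1.3 kcal/mol of that: of the steps counted, eight of ten or more bear that out. This step's own barriers, 38.8 kcal/mol at M06-2X/def2-TZVP and 41.2 kcal/mol at ωB97M-V/def2-TZVP, differ by 2.4 kcal/mol; adding the median gives 40.6 kcal/mol and leaves 0.6 kcal/mol: within the allowance. This step is one of the 62 steps counted.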